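`Cl[C:2]#[CH:5].C[B:6](C)[Cl:8]`

Bonds to track: C2-B6, C5-Cl8 and B6-Cl8, in `Cl[C:2]#[CH:5].C[B:6](C)[Cl:8]>>C[B:6](C)/[C:2](Cl)=[CH:5]\[Cl:8]`. As drawn, from left to right, this step is a haloboration of an alkyne, boron and the halogen adding to one side over four centres.

The left side holds two molecules. One is chloroacetylene, a small alkyne: C2 carries a chlorine, C5 carries a hydrogen, and C2-C5 is the triple bond between them. The other is chlorodimethylborane, where B6 carries two methyl groups and Cl8. The right side holds one molecule, an alkene with a dimethylboryl group on C2. On the product side, C2-B6 and C5-Cl8 are new bonds and B6-Cl8 is gone: Cl8 passes from B6 to C5. C2-C5 is a double bond in the product. Each alkene carbon there carries one chlorine; C2 also carries B6, and C5 its hydrogen. B6 has three neighbours on each side: Cl8 and two methyl carbons on the left, C2 and two methyl carbons on the right.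

Each reaction energy is taken between the separate, relaxed molecules of the two sides; electronic energies in the gas phase are used throughout; the geometries come from B3LYP-D3(BJ)/def2-SVP and stay the same at both levels. From B3LYP-D3(BJ)/def2-SVP to ωB97M-V/def2-TZVP this step's reaction energy goes from -22.0 kcal/mol to -18.8 kcal/mol: a shift of +3.2 kcal/mol. Over 62 counted steps of this class, the shift has a median of +3.8 kcal/mol, eight of ten from +2.6 kcal/mol to +4.3 kcal/mol; this step is among those counted and lies inside that span. For a further step of this class, the class's rule gives that step's reaction energy at ωB97M-V/def2-TZVP as the one at B3LYP-D3(BJ)/def2-SVP plus 3.8 kcal/mol, give or take 1.2 kcal/mol, that span's farthest reach from its median; that margin is on the change of level alone. On this step: -22.0 kcal/mol plus 3.8 kcal/mol gives -18.2 kcal/mol; the value computed at ωB97M-V/def2-TZVP is -18.8 kcal/mol; the two values lie 0.6 kcal/mol apart, inside the margin.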